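Believe nothing yet but the drawing: `[CH2:7]=[N+:8]=[N-:2].C/[CH:3]=[CH:1]\C=O>>C[C@@H:3]1[CH2:7][N:8]=[N:2][C@@H:1]1C=O`. On one side stands a methylene end, C7, which carries two hydrogens and is bonded to N8, with N2 at the other end of the chain. N8 bears the formal positive charge and N2 the formal negative one. On the other side C3 carries a methyl group, C1 carries the carbonyl group, and C3 and C1 are joined by a double bond. The step drawn here, read from left to right, is a 1,3-dipolar cycloaddition of a diazo compound to an alkene. Two bonds form, C7-C3 and N2-C1. C7-N8 drops to a single bond, and C3-C1 drops to a single bond. The drawn product holds a five-membered ring, with the methyl group on C3 and the carbonyl group on C1. An arrow is a claim about the two ends of a path and about nothing between them, so the path itself has to be examined.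

Two conventions come in here. The setting, unless another is named: electronic energy, B3LYP-D3(BJ)/def2-SVP, the gas phase, with a barrier measured from the complex of the two partners. By bond order is meant the Wiberg bond order in the IAO basis, by charge the IAO charge.

What separates C7 from C3, and N2 from C1, at a point on the path? At 24% of the stretch of the path in which the bonds change, the electronic energy at B3LYP-D3(BJ)/def2-SVP in the gas phase is 10.7 kcal/mol above the complex of the two partners, with C7-C3 at 2.32 Å (bond order 0.23), N2-C1 at 2.61 Å (0.10). Where along the stretch does the transition state stand? The transition state is reached at 36% of the stretch of the path in which the bonds change. There the reacting atoms form a ring of five atoms. The shape is s-cis: the oxygen of the carbonyl group on C1 stands on the same side of its bond to C1 as the double bond C3-C1.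

How high is that transition state? The climb comes out as a 12.6 kcal/mol barrier in electronic energy above the complex of the two partners at B3LYP-D3(BJ)/def2-SVP in the gas phase. A check with a second method gives a 14.7 kcal/mol barrier in electronic energy above the complex of the two partners at ωB97M-V/def2-TZVP//B3LYP-D3(BJ)/def2-SVP in the gas phase.

Which of the two forming bonds has come further at that point? At the transition state, N2-C1 is less advanced than C7-C3. And how far have the two come? At the transition state the two forming bonds stand, on average, at 32% of their change in bond order; under 40% counts as early and over 60% as late, so it is early; the per cent of the stretch measures something else, the place on the way.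

Do C7-C3 and N2-C1 change together, or one after the other? Along the path C7-C3 changes before N2-C1. Can that claim be pinned to places on the path? C7-C3 is half changed at 40% of the stretch of the path in which the bonds change, and N2-C1 is half changed at 63% of that stretch. Along the path the bonds change in one stage.

What do C7-C3 and N2-C1 look like once the transition state lies behind? At 76% of the stretch of the path in which the bonds change, the electronic energy at B3LYP-D3(BJ)/def2-SVP in the gas phase is 6.2 kcal/mol below the complex of the two partners, with C7-C3 at 1.59 Å (bond order 0.92), N2-C1 at 2.06 Å (0.59). Yet at 76% of that stretch the path is not yet at its end: the energy there lies 15.2 kcal/mol above the minimum at the product end of the path. The step carries a reaction energy of -21.4 kcal/mol in electronic energy between the minima at the two ends of the path at B3LYP-D3(BJ)/def2-SVP in the gas phase. With the geometries unchanged, a better level, ωB97M-V/def2-TZVP, gives this step a reaction energy of -29.5 kcal/mol.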